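The question is how high the barrier of this step lies, how long its two breaking bonds are at the transition state, and where on the path that state stands. The forecaster could see the structures, the bonds that change, the level and the medium; it could see no number of the calculation.

The step as drawn is `O=[C:8]1[C@@H:1]2[CH:11]=[C:4](c3ccccc3)[C@H:10]([O:9]1)[CH:5]=[C:3]2C(F)F>>O=[C:8]=[O:9].FC(F)[c:3]1[cH:1][cH:11][c:4](-c2ccccc2)[cH:10][cH:5]1`. As drawn, from left to right, this step is a retro-Diels-Alder loss of carbon dioxide from the bicyclic adduct of a 2-pyrone and an alkyne.

The reactant is a six-membered carbon ring spanned by a two-atom lactone bridge. C1 and C10 are the bridgeheads: C1 bears C8, and C10 bears O9. C11-C4 and C3-C5 are the drawn double bonds of the ring, with the phenyl group on C4 and the difluoromethyl group on C3. Two bonds break, C1-C8 and C10-O9, and none forms. C8 leaves with both its oxygens as carbon dioxide, and the ring remains as a benzene ring bearing the two groups.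

The forecaster reasoned that the diene half of the ring was poised to become an arene, and it expected this to ease the loss of the bridge. It thought that stretching two bonds at once should still carry a real cost. The forecaster inferred its barrier from the balance of these two effects.

It judged the carbon-oxygen bond to be the weaker and more polar of the two. The forecaster reasoned that stretching C10-O9 would put partial positive charge on C10, allylic to both double bonds of the ring. It argued that the phenyl side should offer good delocalisation of that charge, but was mistaken to count on the phenyl group: the charge can spread to C11, not into the phenyl on C4, the middle carbon of that allyl unit. Breaking C1-C8 would instead place charge beside the electron-poor carbon bearing the difluoromethyl group, and the forecaster judged that less favourable. The forecaster expected C10-O9 to be the longer of the two at the transition state, with C1-C8 only modestly stretched.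

The forecaster argued that the saddle point should not be late in so strongly exothermic a step. It reasoned that both partial bonds had to loosen substantially before the ring could flatten. The forecaster concluded that the transition state would be central.

Now to the calculation. What follows is electronic energy at ωB97M-V/def2-TZVP on geometries from B3LYP-D3(BJ)/def2-SVP in the gas phase wherever nothing else is named, with each barrier counted from the minimum at the reactant end of the path. The path runs in one stage, across a saddle point with a single imaginary frequency of 574i cm-1. For the height of that saddle point, the calculation gives a barrier of 19.9 kcal/mol in electronic energy above the minimum at the reactant end of the path at ωB97M-V/def2-TZVP//B3LYP-D3(BJ)/def2-SVP in the gas phase. The blind forecast of 28.0 kcal/mol for the barrier in electronic energy above the minimum at the reactant end of the path at ωB97M-V/def2-TZVP//B3LYP-D3(BJ)/def2-SVP in the gas phase came out 8.1 kcal/mol too high. The whole step carries a -47.3 kcal/mol reaction energy in electronic energy between the minima at the two ends of the path at ωB97M-V/def2-TZVP//B3LYP-D3(BJ)/def2-SVP in the gas phase.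

Next come the two breaking bonds, each against its value in the reactant. The carbon-carbon bond of the bridge runs from a C1-C8 distance of 1.55 Å at the reactant end of the path to a C1-C8 distance of 1.74 Å at the transition state. The forecast of 2.05 Å for C1-C8 came out 0.31 Å too long. The carbon-oxygen bond of the bridge runs from a C10-O9 distance of 1.46 Å at the reactant end of the path to a C10-O9 distance of 1.93 Å at the transition state. The forecast of 2.20 Å for C10-O9 came out 0.27 Å too long.

Bond orders give a second measure of the same structure. By bond order is meant the Wiberg bond order in the IAO basis, by charge the IAO charge, at B3LYP-D3(BJ)/def2-SVP. The saddle point has C1-C8 with a bond order of 0.65 at the transition state and C10-O9 with a bond order of 0.45. Within the ring, the two drawn double bonds appear as C11-C4 with a bond order of 1.64 and C3-C5 with a bond order of 1.67. At the C1 bridgehead the ring shows C1-C11 with a bond order of 1.11 and C1-C3 with a bond order of 1.08. At the C10 bridgehead it shows C4-C10 with a bond order of 1.13 and C10-C5 with a bond order of 1.17. In the leaving unit the saddle point has O9-C8 with a bond order of 1.41.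

How far have the two breaking bonds come on the way to the product? C1-C8 has made 28% of its change in bond order, and C10-O9 has made 50% of its change in bond order. The two breaking bonds have made 39% of their change in bond order on average. The saddle point carries a synchronicity of 0.73 at the transition state. C1-C8 makes up 46% of the stretching of the two breaking bonds in the imaginary mode, and C10-O9 makes up 54% of the stretching of the two breaking bonds in the imaginary mode. C10-O9 is further along than C1-C8 at the transition state, and along the path C10-O9 changes before C1-C8. The blind forecast that the transition state would be central does not hold: the saddle point is early.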